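Notes to self, groups first, straight off the drawing: `Clc1ccc([N:4]=[N+:9]=[N-:1])cc1.CC(=O)[C:7]#[CH:8]>>CC(=O)[c:7]1[n:1][n:9][n:4](-c2ccc(Cl)cc2)[cH:8]1`. N4 carries the para-chlorophenyl ring, N9 sits in the middle of the three-nitrogen chain with a formal plus charge, and N1 is the bare chain end with a formal minus charge. On the other molecule, C7 carries the acetyl group and C8 carries only its hydrogen, with a triple bond joining the two carbons.

As drawn, from left to right, this step is a 1,3-dipolar cycloaddition of an azide to an alkyne. Partner A is `[N-:1]=[N+:9]=[N:4]c1ccc(Cl)cc1`, which bears N1, N4 and N9, and partner B is `[CH:8]#[C:7]C(C)=O`, which bears C7 and C8. Two bonds form, N4-C8 and N1-C7, and nothing is drawn as breaking. The product as drawn has a five-membered ring of three nitrogens and two carbons. The acetyl group stays on C7 and the chlorophenyl ring stays on N4. Convention for later, before any talk of bond progress: the charges are IAO charges and the bond orders are of Wiberg's kind, in the IAO basis, at B3LYP-D3(BJ)/def2-SVP.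

From the structures one would expect the acetyl group on C7 to withdraw density from the alkyne and leave C8 as the electrophilic end. The forecaster mistook N1 for the stronger nucleophile of the two chain ends, reasoning that the aryl group pulls density away from N4; in an azide the nucleophilic end is the substituted nitrogen, here N4. The forecaster reasoned that N4-C8 should be the shorter, further developed bond at the transition state, with N1-C7 staying longer. The forecaster reasoned that the acetyl group should lower the barrier; it also thought that the chlorophenyl ring should cost N1 some donor strength.

Now the saddle point itself, which has a single imaginary frequency of 397i cm-1. The path runs in one stage. The optimised structure has 2.10 Å for N4-C8 and 2.25 Å for N1-C7 at the transition state. The forecast of 2.15 Å for N4-C8 proved 0.05 Å too long, which counts as a hit. For the second distance, the forecast of 2.30 Å for N1-C7 proved 0.05 Å too long, which counts as a hit. For scale, the finished ring comes with N4-C8 measuring 1.36 Å at the product end of the path and N1-C7 measuring 1.37 Å.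

How far has each new bond come in bond order? The saddle point has an N4-C8 bond order of 0.31 at the transition state and an N1-C7 bond order of 0.26. In terms of progress, N4-C8 has made 24% of its change in bond order, and N1-C7 has made 20% of its change in bond order. On the balance between the two new bonds, the blind forecast that N4-C8 would be further along than N1-C7 at the transition state does not hold: at the transition state, N4-C8 and N1-C7 are about equally far along. On average the two forming bonds stand at 22% of their change in bond order at the transition state, and this is an early transition state. Next, the bonds already in place in the nitrogen chain and across the two alkyne carbons. The saddle point carries an N4-N9 bond order of 1.41 at the transition state, an N9-N1 bond order of 2.15 and a C8-C7 bond order of 2.49.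

Which partner gives electrons? Partner A has given up 0.04 e of charge at the transition state, and partner B has taken up 0.04 e of charge at the transition state. The frontier orbitals belong here too: the gap from the HOMO of partner B to the LUMO of partner A at B3LYP-D3(BJ)/def2-SVP, 6.1 eV, is larger than the gap from the HOMO of partner A to the LUMO of partner B at B3LYP-D3(BJ)/def2-SVP, 4.6 eV.

Now the energies, starting with a convention. Unless the sentence names something else, read every energy as electronic energy at M06-2X/def2-TZVP on geometries from B3LYP-D3(BJ)/def2-SVP in the gas phase and every barrier as measured from the separated molecules. What does it cost to bend each partner into its saddle-point shape, and how much comes back once they interact? The 17.5 kcal/mol of electronic energy to distort partner A, the 6.8 kcal/mol of electronic energy to distort partner B and the electronic interaction energy of -12.6 kcal/mol between them add up to the barrier of 11.7 kcal/mol in electronic energy above the separated molecules at B3LYP-D3(BJ)/def2-SVP in the gas phase. How high is the barrier across methods? Level after level on the same structures (the saddle point and the minima on both sides, from B3LYP-D3(BJ)/def2-SVP), the barrier in electronic energy above the separated molecules in the gas phase reads 11.7 kcal/mol at B3LYP-D3(BJ)/def2-SVP, 10.5 kcal/mol at B3LYP-D3(BJ)/6-31G(d), 17.1 kcal/mol at M06-2X/6-311+G(d,p), 17.0 kcal/mol at ωB97X-D/6-311+G(d,p) and 19.6 kcal/mol at M06-2X/def2-TZVP. The blind forecast of 20.5 kcal/mol for the barrier in electronic energy above the separated molecules at M06-2X/def2-TZVP//B3LYP-D3(BJ)/def2-SVP in the gas phase proved 0.9 kcal/mol too high, which counts as a hit. Last question: where does the step end? The ring closes with a reaction energy of -74.7 kcal/mol in electronic energy between the separate, relaxed molecules of the two sides at M06-2X/def2-TZVP//B3LYP-D3(BJ)/def2-SVP in the gas phase.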